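`C[c:6]1[n:5][n:11][cH:8][n:4][n:3]1.C[C:10](C)=[CH2:9]>>C[C@:6]12[N:5]=[N:11][C@H:8]([N:4]=[N:3]1)[CH2:9][C:10]2(C)C`

`C[c:6]1[n:5][n:11][cH:8][n:4][n:3]1.CN(C)C(=O)[C:10](C)=[CH2:9]>>CN(C)C(=O)[C@@:10]1(C)[C@:6]2(C)[N:5]=[N:11][C@@H:8]([N:4]=[N:3]2)[CH2:9]1`

Read from left to right, both reactions drawn here are of one class: each is a Diels-Alder reaction of an azine with an alkene or allene.

Same in both: the azine, a tetrazine ring of six atoms, with C6, N5, N11, C8, N4 and N3 in that order around it. Four of the ring atoms are nitrogen. C6 carries a methyl group and C8 a hydrogen, and these two carbons face each other across the ring. Also the same: the alkene's methylene end, C9, double-bonded to C10, and one methyl group on C10.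

Two bonds form, in the methyl member and the dimethylcarbamoyl member alike: C6-C10 forms and C8-C9 forms. As drawn, no bond breaks outright. The remaining changes are in bond order: C10-C9 drops to a single bond; C6-N3, C6-N5, N4-C8 and N11-C8 each drop to a single bond; N3-N4 and N5-N11 each rise to a double bond.

The one change is the remaining substituent on C10, directly on an atom that gains a bond. In the methyl member it is a methyl group. In the dimethylcarbamoyl member it is a dimethylcarbamoyl group, attached through its carbonyl carbon, with two methyl groups on the amide nitrogen.

Each product is a bicycle with C6 and C8 as bridgeheads and three two-atom bridges between them: N5 and N11, N3 and N4, C10 and C9. All four nitrogens stay in the drawn product.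

The two barriers have one kind of zero: the separated molecules; the barriers are told at B3LYP-D3(BJ)/def2-SVP, in the gas phase, all of them; the geometries come from B3LYP-D3(BJ)/def2-SVP for both kinds of energy, the harmonic frequencies from the same level; which barrier is the lower is said only for gaps over 1.0 kcal/mol; the zero-point-corrected energy is the electronic energy plus the zero-point energy of the harmonic vibrations.

The methyl member's barrier stands at 10.6 kcal/mol and the dimethylcarbamoyl member's at 12.1 kcal/mol in electronic energy, a gap of 1.5 kcal/mol with the methyl member as the lower.

The barriers in the zero-point-corrected energy are 12.7 kcal/mol for the methyl member and 14.6 kcal/mol for the dimethylcarbamoyl member; between the two lies a gap of 1.9 kcal/mol, the methyl member being the lower.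

With the change of the kind of energy the methyl member's barrier moves by +2.1 kcal/mol and the dimethylcarbamoyl member's by +2.5 kcal/mol; with its sign, as the dimethylcarbamoyl member's barrier less the methyl member's, the gap reads +1.5 kcal/mol and then +1.9 kcal/mol: a move of 0.4 kcal/mol.

Over 406 counted pairs, made of 314 reactions of this class, 1.7 kcal/mol is the median size of a barrier's move and 0.2 kcal/mol that of a gap's; eight of ten gaps move by 0.4 kcal/mol or less; of the 254 pairs whose gap is called in electronic energy, the order is kept in the zero-point-corrected energy by 242, turned round by none and too close to call for 12; this pair is one of those counted.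

When a further pair of the class is taken up, the gap in the zero-point-corrected energy is estimated as the gap in electronic energy, plus or minus 0.4 kcal/mol in eight cases of ten; a single barrier is another matter: its median move, 1.7 kcal/mol, is at least twice the gap's, 0.2 kcal/mol; these numbers are on the change of the kind of energy alone, not on how true the harmonic treatment is.

Worked on this pair: a move of 0.4 kcal/mol, within the 0.4 kcal/mol that eight of ten keep; the methyl member has the lower barrier in electronic energy and in the zero-point-corrected energy alike: the order holds.

How often such an estimate holds was counted on some computed cases of the class; for further cases it may hold less often.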